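Look first at what is drawn: `CO[C:4](=[CH2:9])[CH2:3][CH2:7][C:5](c1ccccc1)=[CH2:1]`. You have a chain of six carbons with two double bonds, one between C4 and C9 and one between C5 and C1. A methoxy group sits on C4, and a phenyl ring sits on C5. C9 and C1 are bare methylene ends, and C3 and C7 are the two methylene carbons that link C4 to C5.

What has to change? Here is the whole reaction: `CO[C:4](=[CH2:9])[CH2:3][CH2:7][C:5](c1ccccc1)=[CH2:1]>>CO[C:4]([CH2:9][CH2:1][C:5](c1ccccc1)=[CH2:7])=[CH2:3]`. C9-C1 forms and C3-C7 breaks. C4-C3 and C7-C5 gain double-bond character, while C9-C4 and C5-C1 drop to a single bond. Count the reacting atoms, C1, C5, C7, C3, C4 and C9, and you have a ring of six atoms at the transition state. Now read the product side, `C=C(CCC(=C)c1ccccc1)OC`, and you meet the very molecule you began with: one double bond carries the methoxy group, the other carries the phenyl ring, and two methylene carbons stand between them.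

Where, then, is the fork? The two paths make and break the very same bonds, and they go by the shape of that ring: chair for one, boat for the other.

What would a forecaster expect from these structures alone? The forecaster reasoned that the methoxy and phenyl groups should help both shapes to a similar degree. It reasoned that the difference should then lie in the six-atom ring itself. A chair should keep the two allyl fragments staggered and hold C4 and C5 apart. A boat should eclipse the carbon-hydrogen bonds at C3 and C7 and at C9 and C1, and it should bring C4 and C5 into an antibonding relation. The forecaster thought that nothing in this substitution pattern would diminish the intrinsic preference for the chair. The forecaster expected that the chair path would have the lower barrier by a clear margin.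

The level is ωB97M-V/def2-TZVP//B3LYP-D3(BJ)/def2-SVP in the gas phase and the energies are given in electronic energy, unless something else is named; a barrier is counted from the reactant at its lowest located minimum. On the two barriers, the blind forecast that the chair path would have the lower barrier holds: the barrier in electronic energy above the reactant at its lowest located minimum at ωB97M-V/def2-TZVP//B3LYP-D3(BJ)/def2-SVP in the gas phase on the boat path, 46.4 kcal/mol, is higher than that on the chair path, 39.4 kcal/mol. The blind forecast of 6.0 kcal/mol for the gap by which the chair path would lie below the other, both barriers taken in electronic energy above the reactant at its lowest located minimum at ωB97M-V/def2-TZVP//B3LYP-D3(BJ)/def2-SVP in the gas phase, came out 1.0 kcal/mol too small, which counts as a hit.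

What do the two ends of the reaction look like in energy? The reaction energy in electronic energy between the separate, relaxed molecules of the two sides at ωB97M-V/def2-TZVP//B3LYP-D3(BJ)/def2-SVP in the gas phase on the chair path, 0.0 kcal/mol, and that on the boat path, 0.0 kcal/mol, are about the same.

Next, follow each path to its saddle point. For the progress of each bond, the bond orders are of Wiberg's kind, in the IAO basis, at B3LYP-D3(BJ)/def2-SVP. Take the chair path: the optimised structure has lengths of 1.84 Å for C9-C1 and 1.70 Å for C3-C7 at the chair transition state. In that structure, C9-C1 stands at 63% of its change in bond order, and C3-C7 stands at 21% of its change in bond order. How do the two bonds compare there? C9-C1 is further along than C3-C7 at the chair transition state.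

And the boat? Its saddle point has lengths of 2.07 Å for C9-C1 and 2.13 Å for C3-C7 at the boat transition state. Bond by bond, C9-C1 stands at 52% of its change in bond order, and C3-C7 stands at 54% of its change in bond order. At the boat transition state, C3-C7 and C9-C1 are about equally far along. Where do these saddle points stand on the road from reactant to product? The transition state is central in both paths.

Now set the two paths side by side. The chair path is favoured over the boat path, of the paths computed. As for the size of the gap, the barrier in electronic energy above the reactant at its lowest located minimum at ωB97M-V/def2-TZVP//B3LYP-D3(BJ)/def2-SVP in the gas phase of the boat path lies 7.0 kcal/mol above that of the chair path. Next comes a second pair of barriers: the barrier in electronic energy above the reactant at its lowest located minimum at B3LYP-D3(BJ)/def2-SVP in the gas phase on the chair path, 32.6 kcal/mol, is lower than that on the boat path, 39.9 kcal/mol.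

What separates the two saddle points in geometry? Begin at the forming bond: C9-C1 at the boat transition state, 2.07 Å, is longer than that bond at the chair transition state, 1.84 Å. In terms of bond order, the share of its change in bond order that C9-C1 has made at the chair transition state, 63%, is larger than that at the boat transition state, 52%. At the breaking bond, C3-C7 at the chair transition state, 1.70 Å, is shorter than that bond at the boat transition state, 2.13 Å. In terms of bond order again, the share of its change in bond order that C3-C7 has made at the boat transition state, 54%, is larger than that at the chair transition state, 21%.

Does the barrier go along with the C3-C7 distance at the transition state?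

In this pair the lower barrier in electronic energy above the reactant at its lowest located minimum at ωB97M-V/def2-TZVP//B3LYP-D3(BJ)/def2-SVP in the gas phase goes with the shorter C3-C7 distance at the transition state.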